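Take the step as drawn, `C=[C:3]1[O:2][C:5](=O)[C@@:7]1(C)C(F)(F)F>>C=[C:3]=[C:7](C)C(F)(F)F.O=[C:5]=[O:2]`, and read what sits on the reacting atoms: C7 carries a methyl group and a trifluoromethyl group, C5 carries a carbonyl oxygen, and C3 carries a methylene end through a double bond. The step drawn here, read from left to right, is a loss of carbon dioxide from a 4-alkylidene beta-lactone to an allene.

What is the molecule on the left, `C=[C:3]1[O:2][C:5](=O)[C@@:7]1(C)C(F)(F)F`? It is a four-membered ring. Its members, in order, are C3, O2, C5 and C7. What do you find on the right? Two molecules: the allene `C=[C:3]=[C:7](C)C(F)(F)F`, a chain of three carbons with C3 in the middle, and carbon dioxide `O=[C:5]=[O:2]`, in which C5 holds O2 and the carbonyl oxygen. Which bonds are gone? C7-C5 breaks and O2-C3 breaks, and these two share no atom. Which bonds are new? You will find no pair of atoms joined on the right that was not already joined on the left. C7-C3, a single bond in the ring, rises to a double bond, which gives C3 a double bond on each side. C5-O2, also a single bond in the ring, rises to a double bond as well. The stereo mark on C7 in the reactant has no counterpart in the allene as drawn.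

Each reaction energy is taken between the separate, relaxed molecules of the two sides; all energies are electronic energies in the gas phase; both levels are run on one set of geometries, from B3LYP-D3(BJ)/def2-SVP. From B3LYP/def2-SVP to B3LYP-D3(BJ)/def2-SVP this step's reaction energy goes from -5.1 kcal/mol to -0.5 kcal/mol: the reaction energy shifts by +4.6 kcal/mol. Within the class, over 60 counted steps, shifts run from +2.9 kcal/mol to +4.5 kcal/mol in eight cases of ten, with a median of +3.3 kcal/mol; among those counted, this step lies over that span. On a further step of the class, its reaction energy at B3LYP/def2-SVP plus 3.3 kcal/mol stands for the one at B3LYP-D3(BJ)/def2-SVP, with a margin of 1.2 kcal/mol (how far that span reaches from its median); the margin tells how well the one level can stand in for the other in this class, not how accurate either is. For this step the rule yields -5.1 kcal/mol plus 3.3 kcal/mol, that is -1.8 kcal/mol, where B3LYP-D3(BJ)/def2-SVP gives -0.5 kcal/mol; the two values lie 1.3 kcal/mol apart, outside the margin.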